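Problem. For `C[CH2:5][CH:6](C)[CH:3](C)[O:7]N>>C/[CH:3]=[CH:6]/C.C[CH2:5][O:7]N`, how high is the barrier, and which of the bonds C6-C5 and C5-O7 has come further at the transition state? The convention for the answer is this: unless something else is named, an energy here is an electronic energy at B3LYP-D3/TZVP in the gas phase, and a barrier is counted from the reactant as the data set optimised it on its own. Bond orders and charges are ours, at B3LYP-D3(BJ)/def2-SVP on the geometries of the RGD1 data set; the energies are that set's own, at B3LYP-D3/TZVP; the set assigned the saddle point to this reaction with a trained classifier, and it reports no path followed from it at a DFT level.

Solution. Read the reactant `C[CH2:5][CH:6](C)[CH:3](C)[O:7]N` as drawn. O7 carries an amino group and is bonded to C3, a carbon that also bears a methyl group. C3 is bonded to C6, which bears a methyl group of its own and the ethyl group whose methylene carbon is C5. On the product side stand the alkene `C/[CH:3]=[CH:6]/C` and the ethyl ether of hydroxylamine, `C[CH2:5][O:7]N`. Setting the two sides next to each other gives the bookkeeping. C6-C5 breaks. C3-O7 breaks. C5-O7 forms. The bond C3-C6, single in the reactant, rises to a double bond in the alkene. The atoms C3, C6, C5 and O7 make up a ring of four atoms at the saddle point, and the ethyl group changes hands from carbon to oxygen inside that ring.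

What kind of barrier would one expect from the structures alone? The forecaster reasoned that a saturated carbon bonded partly to two atoms at once in so small a ring should have poor orbital overlap. It reasoned also that the carbon-oxygen bond to be broken should be a strong one. The forecaster thought that the methyl groups on the alkene carbons and the amino group on oxygen would help only a little, and that the primary migrating carbon would add little stabilisation. The forecaster concluded that the barrier should lie well above usual pericyclic values. For the geometry, the forecaster pictured both carbon-oxygen contacts as long and nearly equal, with the breaking one expected to be stretched far past a normal bond and the forming one expected to be not much shorter.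

For the height, the calculation gives a barrier of 86.5 kcal/mol in electronic energy at B3LYP-D3/TZVP in the gas phase (above the reactant as the data set optimised it on its own). On this energy: the blind forecast of 74.0 kcal/mol for the barrier in electronic energy at B3LYP-D3/TZVP in the gas phase (above the reactant as the data set optimised it on its own) was 12.5 kcal/mol too low. Between the two sides the calculation gives a reaction energy in electronic energy at B3LYP-D3/TZVP in the gas phase (between the molecules of the two sides, each as the data set optimised it on its own) that comes to 19.6 kcal/mol. For the way back it gives a reverse barrier of 66.9 kcal/mol in electronic energy at B3LYP-D3/TZVP in the gas phase (above the separate products, each as the data set optimised it on its own).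

Next the geometry of the four-membered ring. The calculation gives lengths of 2.15 Å for C5-O7 and 2.45 Å for C6-C5 and 1.95 Å for C3-O7 at the transition state. On the contact between the ethyl carbon and oxygen: the forecast of 2.15 Å for C5-O7 was exactly right, which counts as a hit. On the other carbon-oxygen contact: the forecast of 2.05 Å for C3-O7 was 0.10 Å too long, which counts as a hit.

The last question is how far each bond has changed, and that needs bond orders. For what follows, charges are IAO charges and bond orders are Wiberg bond orders in the IAO basis, at B3LYP-D3(BJ)/def2-SVP on the data set's geometries. The ring at the saddle point shows a bond order of 0.39 for C5-O7 at the transition state, a bond order of 0.39 for C6-C5 and a bond order of 0.39 for C3-O7. The alkene bond in the making shows a bond order of 1.45 for C3-C6. Equal bond orders do not mean equal shares of change, since each bond is set against its own values in reactant and product. On the shares of the two bonds to C5: C6-C5 has made 61% of its change in bond order at the transition state, and C5-O7 has made 40% of its change in bond order. For the bond that oxygen gives up, C3-O7 has made 59% of its change in bond order. On the position of the saddle point as a whole: the transition state is central, and the calculation gives a synchronicity of 0.88 at the transition state.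

In short: a barrier of 86.5 kcal/mol in electronic energy at B3LYP-D3/TZVP in the gas phase (above the reactant as the data set optimised it on its own); C6-C5 further along than C5-O7 at the transition state.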